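Which bonds have to be made and which have to be broken is read off the labelled reaction: `C/[N+:6]([O-:1])=[CH:3]/c1ccc(F)cc1.C1[CH:5]=[CH:7]1>>C[N:6]1[O:1][C@H:7]2C[C@H:5]2[C@H:3]1c1ccc(F)cc1`. The step drawn here, read from left to right, is a 1,3-dipolar cycloaddition of a nitrone to an alkene. Two bonds have to be made, C3-C5 and O1-C7, and as drawn none is broken outright. The C3-N6 double bond drops to a single bond, and the C5-C7 double bond drops to a single bond as well. N6-O1 is drawn as a single bond on both sides of the arrow. The nitrone on the left offers a chain of three reacting atoms, O1, N6 and C3: O1 is bonded to N6 alone and carries a formal negative charge, N6 carries a formal positive charge, and C3 is doubly bonded to N6. Beyond these atoms, N6 bears a methyl group, and C3 bears one hydrogen and a phenyl ring with fluorine at the para position. The alkene partner is cyclopropene, a ring of three carbons: C5, C7 and a methylene carbon. C5 and C7 are joined by the double bond, each bears one hydrogen, and each is bonded to that methylene carbon, so the two alkene ends carry the same groups as drawn. In the product C3 is bonded to C5 and O1 to C7. A five-membered ring closes through N6, O1, C7, C5 and C3, and it shares C5-C7 with the three-membered ring, which stays in place with its methylene carbon. N6 keeps its methyl group, C3 keeps its hydrogen and its fluorophenyl ring, and C5 and C7 keep one hydrogen each. The formal charges of N6 and O1 are gone, and the product is neutral as drawn, with C3, C5 and C7 drawn as defined stereocentres. At the saddle point the reacting atoms form a ring of five atoms, and the transition state is exo. How far a bond has come means the share that it has made of its change in Wiberg bond order between the path's two ends; energies are electronic, at B3LYP-D3(BJ)/def2-SVP, in the gas phase, counted from the complex of the two partners. The barrier comes to 11.4 kcal/mol, the reaction energy to -40.5 kcal/mol. The saddle point in numbers: C3-C5 2.35 Å (bond order 0.27) and O1-C7 2.13 Å (bond order 0.30). The 415 steps of its class, computed alike, have a median of 39% for how far the two forming bonds have come at the saddle point, and eight of ten lie between 30% and 42%; here it is 29% on the mean: this step lies at the lower edge of that span, within a point of its end. Cut in two at their median reaction energy, -20.9 kcal/mol, these steps part so: the more downhill half has its saddle points at a median of 37%, the other half at 41%: in this class the bonds have come less far at the saddle points of the more downhill steps; this step is of the more downhill half. From class to class: of the 87 classes computed alike, the third whose median reaction energies are the most downhill (-107.9 kcal/mol to -31.5 kcal/mol) has its classes' saddle points at a median of 27%, the middle third 39%, the third at the uphill end (-9.5 kcal/mol to +39.7 kcal/mol) 51%; this step's class, at -20.9 kcal/mol, is of the middle third; for related steps textbooks know this direction, the more downhill the earlier the saddle point, as the Hammond postulate. A next step of this step's class has 9 points to allow for around the class's median: eight of ten or more of its steps keep within that; less far the more downhill that next step is.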